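Which groups sit on the reacting atoms? The reaction as drawn is `COC[C:9]1=[CH:5][C@H:7]2O[C@@H:6]1[CH:8]=[CH:2]2>>COC[C:9]#[CH:5].o1[cH:7][cH:2][cH:8][cH:6]1`. The step drawn here, read from left to right, is a retro-Diels-Alder loss of an alkyne from a 7-oxanorbornadiene to a furan.

C9 carries the one substituent on the skeleton, a methoxymethyl group, joined through its methylene carbon, with the ether oxygen two bonds from C9. C5, its partner in the double bond, bears one hydrogen. C2 and C8, the carbons of the other double bond, bear one hydrogen each.

How are these atoms tied together? C6 and C7 are the bridgeheads, and each bears one hydrogen and one bond to the bridging oxygen. C6 is bonded to C9 and C8. C7 is bonded to C5 and C2. The carbons C7, C5, C9, C6, C8 and C2 make up a six-membered ring, and the oxygen spans it from C6 to C7.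

Which bonds break? C7-C5 breaks, and C6-C9 breaks. These are the two single bonds that tie the substituted bridge to the bridgeheads.

Which bonds change their order? C9-C5, a double bond in the reactant, rises to a triple bond. C7-C2 rises to a double bond, and C8-C6 rises to a double bond as well. C2-C8 drops to a single bond. The oxygen keeps its bonds to C6 and C7, and nothing changes within the methoxymethyl group.

What is new on the right-hand side? The alkyne `[CH:5]#[C:9]COC` has a triple bond with one hydrogen on C5 and the methoxymethyl group on C9. The furan `c1ccoc1` has a five-membered ring around the oxygen, with one hydrogen on each of its four carbons.

B3LYP-D3(BJ)/def2-SVP, gas phase, for energies, geometries and harmonic frequencies alike; in this class one molecule passes through the saddle point, and both barriers count from the reactant at its lowest located minimum. Added here is the change in zero-point energy, the energy that a molecule's vibrations keep even at absolute zero. 36.3 kcal/mol in electronic energy, 33.4 kcal/mol with zero-point energy: a correction of -2.9 kcal/mol. 196 reactions counted for the class: a median correction of -2.9 kcal/mol, four in five between -3.4 kcal/mol and -2.3 kcal/mol. Among these reactions a correction of -2.9 kcal/mol brought the electronic barrier to the one with zero-point energy, within a margin of 0.6 kcal/mol, in at least four cases in five. For this reaction the median correction gives 33.4 kcal/mol, the computed barrier 33.4 kcal/mol: a gap of 0.0 kcal/mol, inside the margin.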